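You ask: how far does the barrier of this cycloaddition move when the methoxy group on the carbonyl is replaced by a trifluoromethyl group?

We can begin with the drawing alone. The methoxy member is `COC(=O)[N-:5][N+:8](C)=[CH2:6].Clc1cccc([C:1]#[CH:3])c1>>COC(=O)[N:5]1[N:8](C)[CH2:6][CH:3]=[C:1]1c1cccc(Cl)c1`. The trifluoromethyl member starts from `[CH2:6]=[N+:8](C)[N-:5]C(=O)C(F)(F)F` and meets the same alkyne, `[CH:3]#[C:1]c1cccc(Cl)c1`. In both reactants N5 carries the formal negative charge and the acyl group, while N8 carries the formal positive charge, a methyl group and the double bond to C6. C6-C3 and N5-C1 are the two bonds that form, C1-C3 drops from a triple to a double bond, and C6-N8 drops to a single bond. The product holds a five-membered ring. The group that differs is bonded to the carbonyl carbon, and that carbon is bonded to N5. The change stands two bonds from N5, on no reacting atom.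

The forecaster reasoned that the terminal carbon C3 would attack C6 with the alkyne as the nucleophile. It reasoned that the barrier should fall as C6 becomes a better electrophile. The forecaster expected the trifluoromethyl group to pull density out of N5 and make C6 more electrophilic. It expected a methoxy group to feed density back into the carbonyl. The forecaster judged that this gain would outweigh the drop in nucleophilicity at N5. The forecaster concluded that the trifluoromethyl member would have the lower barrier. It guessed a size for that gap as well.

Unless the sentence names something else, read every energy as electronic energy at ωB97M-V/def2-TZVP on geometries from B3LYP-D3(BJ)/def2-SVP in the gas phase and every barrier as measured from the separated molecules. Concerning the order of the two members, the blind forecast that the trifluoromethyl member would have the lower barrier does not hold: the barrier in electronic energy above the separated molecules at ωB97M-V/def2-TZVP//B3LYP-D3(BJ)/def2-SVP in the gas phase for the methoxy member, 6.4 kcal/mol, is lower than that for the trifluoromethyl member, 12.2 kcal/mol. The blind forecast of 2.0 kcal/mol for the gap by which the trifluoromethyl member would lie below the other, both barriers taken in electronic energy above the separated molecules at ωB97M-V/def2-TZVP//B3LYP-D3(BJ)/def2-SVP in the gas phase, came out 7.8 kcal/mol too large. In the calculation, the barrier in electronic energy above the separated molecules at ωB97M-V/def2-TZVP//B3LYP-D3(BJ)/def2-SVP in the gas phase of the trifluoromethyl member lies 5.8 kcal/mol above that of the methoxy member. The barrier in electronic energy above the separated molecules at B3LYP-D3(BJ)/def2-SVP in the gas phase for the trifluoromethyl member, 4.6 kcal/mol, is higher than that for the methoxy member, -1.0 kcal/mol.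

Now we turn to each member's transition state. The bond orders are of Wiberg's kind, in the IAO basis and the charges are IAO charges, at B3LYP-D3(BJ)/def2-SVP. The acyl group stands on N5. The next bond to ask about is N5-C1, and N5-C1 at the transition state of the methoxy member, 2.54 Å, is shorter than that bond at the transition state of the trifluoromethyl member, 2.68 Å. At the other end of the reactant stands C6-C3, and C6-C3 at the transition state of the trifluoromethyl member, 2.08 Å, is shorter than that bond at the transition state of the methoxy member, 2.15 Å. Within each member the two forming bonds can be compared: at the transition state of the methoxy member, N5-C1 is less advanced than C6-C3, and at the transition state of the trifluoromethyl member, N5-C1 is less advanced than C6-C3. The transition state is early in both members.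

Turning to the carbon ends of those bonds, the charge on C6 at the transition state of the trifluoromethyl member, -0.12 e, is more positive than that at the transition state of the methoxy member, -0.15 e, and the charge on C1 at the transition state of the methoxy member, 0.00 e, is more negative than that at the transition state of the trifluoromethyl member, 0.04 e. The two members are about the same in the charge on N5 and the charge on C3, all at the transition state. At the end of the step stands the product, and the reaction energy in electronic energy between the separate, relaxed molecules of the two sides at ωB97M-V/def2-TZVP//B3LYP-D3(BJ)/def2-SVP in the gas phase for the trifluoromethyl member, -58.6 kcal/mol, is higher than that for the methoxy member, -65.7 kcal/mol.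

And how does the C6-C3 distance at the transition state go with the barrier in this pair?

In this pair the lower barrier in electronic energy above the separated molecules at ωB97M-V/def2-TZVP//B3LYP-D3(BJ)/def2-SVP in the gas phase goes with the longer C6-C3 distance at the transition state.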